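How high is the barrier for opening this four-membered ring, and how much does the number depend on the level of theory?

Let's begin with the bonds, reading them off the reaction as drawn: `C[C:2]1=[CH:8][C:3](=O)[C@H:1]1C1CC1>>C/[C:2]([CH:8]=[C:3]=O)=[CH:1]/C1CC1`. C3-C1 has to break, and no pair of atoms gains a new bond. C3-C8 rises to a double bond, C2-C1 rises to a double bond, and C8-C2 drops to a single bond. The drawn ring of the reactant holds four atoms, C1, C2, C8 and C3, and the break of C3-C1 opens it. C1 carries the cyclopropyl group, C2 the methyl group and C3 the oxygen. In the product, C3 stands between C8 and that oxygen, with a double bond to each.

The step drawn here, read from left to right, is an electrocyclic ring opening of a cyclobutenone to a vinylketene.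

The saddle point and the minima on both sides were optimised at B3LYP-D3(BJ)/def2-SVP, and every other level here is a single point on those geometries. How high is the saddle point, and how far does that number differ from level to level? Does the reaction energy keep its sign from level to level?

Barriers are counted from the reactant at its lowest located minimum; unless something else is named they are given in electronic energy, in the gas phase, at B3LYP-D3(BJ)/def2-SVP. Our starting figure for this ring opening is a 30.0 kcal/mol barrier in electronic energy above the reactant at its lowest located minimum at B3LYP-D3(BJ)/def2-SVP in the gas phase. Keeping the basis set and taking another functional gives a 32.9 kcal/mol barrier in electronic energy above the reactant at its lowest located minimum at PBE0-D3(BJ)/def2-SVP//B3LYP-D3(BJ)/def2-SVP in the gas phase. Next comes a 34.0 kcal/mol barrier in electronic energy above the reactant at its lowest located minimum at ωB97X-D/6-311+G(d,p)//B3LYP-D3(BJ)/def2-SVP in the gas phase. A change of basis set from that level brings a 33.4 kcal/mol barrier in electronic energy above the reactant at its lowest located minimum at ωB97X-D/def2-TZVP//B3LYP-D3(BJ)/def2-SVP in the gas phase.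

Now look at the two ends of the step. The starting figure here is a reaction energy of -2.1 kcal/mol in electronic energy between the separate, relaxed molecules of the two sides at B3LYP-D3(BJ)/def2-SVP in the gas phase. The second level in our sequence gives a reaction energy of 2.7 kcal/mol in electronic energy between the separate, relaxed molecules of the two sides at PBE0-D3(BJ)/def2-SVP//B3LYP-D3(BJ)/def2-SVP in the gas phase. The third gives a reaction energy of 1.6 kcal/mol in electronic energy between the separate, relaxed molecules of the two sides at ωB97X-D/6-311+G(d,p)//B3LYP-D3(BJ)/def2-SVP in the gas phase. The fourth gives a reaction energy of 0.3 kcal/mol in electronic energy between the separate, relaxed molecules of the two sides at ωB97X-D/def2-TZVP//B3LYP-D3(BJ)/def2-SVP in the gas phase.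

Finally, set each barrier against the geometry's own level, taking the levels in the same sequence. In electronic energy in the gas phase, the change from B3LYP-D3(BJ)/def2-SVP to PBE0-D3(BJ)/def2-SVP//B3LYP-D3(BJ)/def2-SVP raises the barrier, counted from the reactant at its lowest located minimum, by 2.9 kcal/mol. The next single point stands against that same starting figure: in electronic energy in the gas phase, the change from B3LYP-D3(BJ)/def2-SVP to ωB97X-D/6-311+G(d,p)//B3LYP-D3(BJ)/def2-SVP raises the barrier, counted from the reactant at its lowest located minimum, by 4.0 kcal/mol. And for the remaining one, in electronic energy in the gas phase, the change from B3LYP-D3(BJ)/def2-SVP to ωB97X-D/def2-TZVP//B3LYP-D3(BJ)/def2-SVP raises the barrier, counted from the reactant at its lowest located minimum, by 3.4 kcal/mol.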